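`Brc1ccc([NH2+:7][BH3-:3])cc1.C/[CH:9]=[N:8]/C`

Two bonds have to be made, H7-N8 and H3-C9, and two have to be broken, H7-N7 and B3-H3, in the reaction `Brc1ccc([NH2+:7][BH3-:3])cc1.C/[CH:9]=[N:8]/C>>Brc1ccc([NH:7][BH2:3])cc1.C[CH2:9][NH:8]C`. As drawn, from left to right, this step is a transfer of two hydrogens from an amine borane to an imine. The amine borane `[BH3-:3][NH2+:7]c1ccc(Br)cc1` is one neutral molecule with two formal charges as drawn: plus on N7 and minus on B3. Its nitrogen N7 has four bonds, to a carbon of a six-membered aromatic ring, to B3, to H7 and to one further hydrogen. Its boron B3 also has four bonds, to N7, to H3 and to two further hydrogens. A bromine atom stands on the ring, para to N7. The imine `C/[CH:9]=[N:8]/C` carries no formal charge. Its carbon C9 bears a methyl group and one hydrogen and is double-bonded to N8, and N8 bears a methyl group and no hydrogen. The two hydrogens thus start on neighbouring atoms of the amine borane and end on neighbouring atoms of the imine: H7 passes from nitrogen to nitrogen, and H3 passes from boron to carbon. C9-N8 drops to a single bond. The bromine atom and the ring bonds stand outside the list of changing bonds. The products are `[BH2:3][NH:7]c1ccc(Br)cc1` and `C[CH2:9][NH:8]C`. In the first, N7 bears one hydrogen, B3 has three bonds, and the formal charges are gone. In the second, a secondary amine, C9 has gained H3 and N8 has gained H7.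

Gas phase, electronic energies, barriers from the complex of the two partners; the geometries come from B3LYP-D3(BJ)/def2-SVP. The two molecules first bind to a complex that lies 16.3 kcal/mol below them at B3LYP-D3(BJ)/def2-SVP; from the separated molecules the saddle point stands at 1.3 kcal/mol: the barriers here count from the complex, where the climb starts. The depth of the complex is no sharp number here: in a double-zeta basis close partners borrow each other's basis functions, and that lowers both the complex and the transition state by a few kcal/mol against the separated molecules. Between B3LYP-D3(BJ)/def2-SVP and B3LYP-D3(BJ)/def2-TZVP this step's barrier moves by +0.9 kcal/mol: from 17.6 kcal/mol to 18.5 kcal/mol. Its class, 55 steps computed alike, has a median of +1.9 kcal/mol for that change, with eight of ten from +1.0 kcal/mol to +2.6 kcal/mol: this step lies under the lower end of that span. Add the class's median to a barrier at B3LYP-D3(BJ)/def2-SVP: in eight of ten or more of these steps the sum lay within 0.9 kcal/mol of the barrier at B3LYP-D3(BJ)/def2-TZVP; on a next step of the class allow for as much. For this step the sum is 19.5 kcal/mol and the barrier at B3LYP-D3(BJ)/def2-TZVP 18.5 kcal/mol: 1.0 kcal/mol apart, outside the allowance; without the median added the miss is 0.9 kcal/mol; this step is itself among the 55 steps counted.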